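Straight from the drawing, `C[c:9]1[c:8](N)[cH:7][nH][cH:5]1>>C[C:9]1=[C:8](N)[CH:7]2N[CH:5]12`: C9 carries the methyl group and its neighbour C8 carries the amino group, while C7 and C5 each carry one hydrogen, and the ring nitrogen between them carries a hydrogen of its own. The steps of its class are taken from two public data sets and computed anew: those in which the same pattern of bonds between the same elements forms, breaks and changes in order.

The left side is a neutral pyrrole with five ring atoms: the nitrogen, C5, C9, C8 and C7. The methyl and amino groups stand on the two neighbouring carbons that are not bonded to the nitrogen. C7 and C5 are the two carbons that are bonded to it, and in this molecule they have no bond to each other. Written with localised double bonds, the pyrrole has C8-C7 and C9-C5 as its double bonds and C8-C9 as a single bond.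

In this step, C7-C5 forms, a new bond between the two carbons that flank the nitrogen. It is the one bond drawn as forming, and none is drawn as breaking. C8-C7 drops to a single bond, C9-C5 drops to a single bond, and C8-C9 rises to a double bond. Every hydrogen stays on its atom, and reactant and product are isomers.

The product is a neutral bicycle with two new rings sharing C7-C5: a three-membered ring of C7, C5 and the nitrogen, and a four-membered ring of C5, C7, C8 and C9. C7 and C5 now each bear a hydrogen, the nitrogen and each other, plus C8 and C9 respectively, and the amino and methyl groups sit on the two ends of the new double bond.

On geometries from B3LYP-D3(BJ)/def2-SVP throughout: electronic energies in the gas phase, with barriers from the minimum at the reactant end of the path. This step's barrier reads 99.9 kcal/mol at M06-2X/def2-TZVP and 98.0 kcal/mol at ωB97M-V/def2-TZVP, a move by -1.9 kcal/mol. Over 60 steps of the class, computed alike, that change has a median of -1.2 kcal/mol; its middle eight tenths run from -1.9 kcal/mol to -0.7 kcal/mol: this step lies at the lower edge of that span. In eight of ten or more of these steps the class's median, added to the barrier at M06-2X/def2-TZVP, gave the barrier at ωB97M-V/def2-TZVP to within 0.7 kcal/mol: on a next step of the class computed alike allow for that much. For this step too the sum came within the allowance: 98.7 kcal/mol, 0.7 kcal/mol from its barrier at ωB97M-V/def2-TZVP; without the median added the miss is 1.9 kcal/mol; this step is itself among the 60 steps counted.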